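What happens to the bonds of this molecule, atom by atom, and what barrier does the step carry?

Start from the drawing: `CC(C)(C)OC[C@@:8]1(F)[N:7]=[N:5]1>>CC(C)(C)OC[C:8]F.[N:7]#[N:5]`. As drawn, from left to right, this step is a loss of dinitrogen from a diazirine to a carbene.

The reactant holds a three-membered ring of one carbon and two nitrogens. Its carbon, C8, bears a fluorine atom and a methylene group. The methylene group is bonded to an ether oxygen, and that oxygen carries a tert-butyl group. The nitrogens N7 and N5 are joined to each other by a double bond, and each is singly bonded to C8. Neither nitrogen has any other partner in the reactant. On the way to the products, C8-N7 breaks and C8-N5 breaks in the same step. The bond N7-N5 is drawn double in the ring and triple in the free dinitrogen molecule. On the other side of the arrow, the carbene carbon C8 has two neighbours, the fluorine atom and the methylene carbon, and is drawn neutral.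

The level is B3LYP-D3(BJ)/def2-SVP throughout, and the kind of energy is electronic; every structure stays as optimised in the gas phase; a solvent model changes the energy alone; every barrier is taken from the reactant at its lowest located minimum. For this step a barrier of 37.1 kcal/mol in a conductor-like polarizable continuum model of acetonitrile stands beside one of 38.1 kcal/mol in the SMD (solvation model based on density) continuum model of acetonitrile: the change of model shifts the barrier by +1.0 kcal/mol. In the class as counted, 105 steps, eight of ten shifts lie from +0.1 kcal/mol to +1.0 kcal/mol, around a median of +0.6 kcal/mol; this step belongs to those counted and lies at the upper edge of that span. Where a further step of this class comes in, its barrier in the conductor-like model of acetonitrile plus 0.6 kcal/mol stands for the one in the SMD model of acetonitrile, in most cases within 0.5 kcal/mol, the span's greatest distance from the median; the margin is on the shift alone, not on how true either model is; with 0.5 kcal/mol of margin on 0.6 kcal/mol, eight cases of ten share the sign of the shift, while its size runs from +0.1 kcal/mol to +1.0 kcal/mol. This step's barrier by the rule is 37.1 kcal/mol plus 0.6 kcal/mol, which is 37.7 kcal/mol; computed in the SMD model of acetonitrile, the barrier is 38.1 kcal/mol, so that 0.4 kcal/mol lies between the two, inside the margin; the barrier in the conductor-like model of acetonitrile, left as it is, lies 1.0 kcal/mol from the value computed in the SMD model of acetonitrile.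

How often such an estimate holds was counted on some computed cases of the class; for further cases it may hold less often.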